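On seeing `[H]/N=C(/C=C\C)ON` beside `CC(C=C=N)ON`, the forecaster thought of a shift of the aminooxy group along a three-carbon unit. That much can be read from the labelled reaction `[H]/N=[C:3]([O:9]N)/[CH:1]=[CH:4]\C>>C[CH:4]([O:9]N)[CH:1]=[C:3]=N`. O9 stands on the imine carbon C3 in the reactant and on the methyl-bearing carbon C4 in the product. The bond C3-O9 breaks and the bond C4-O9 forms. C1 lies between the two carbons, so the reacting atoms C3, C1, C4 and O9 make up a ring of four atoms at the transition state. In the drawn structures C1-C4 drops to a single bond and C3-C1 rises to a double bond, which leaves C3 doubly bonded to both C1 and nitrogen in the product.

The forecaster reasoned that a cumulated product of this kind should lie above the conjugated reactant in energy. From this it inferred that the transition state would be displaced toward the product, and it expected a late saddle point. The forecaster argued that a thermal shift of this type should have no allowed pericyclic route. It pictured a polarised transition state in which the oxygen would bridge the two carbon ends, rather like an allyl cation paired with an aminooxy anion. The forecaster thought that the lone pair on the imine nitrogen would help to expel the oxygen, and that the methyl group would support positive character on the receiving carbon. Both effects were expected to ease the climb somewhat. Against them the forecaster reasoned that the four-centre arrangement would be cramped and that the charge separation would have no solvent to help it. As to geometry, both carbon-oxygen contacts were expected to be long and close to one another in length. The forecaster reasoned that the pull of the product should leave the forming contact a little shorter than the breaking one.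

The optimised saddle point is characterised by a single imaginary frequency of 395i cm-1. The forming contact comes out as C4-O9 at 2.09 Å at the transition state, against C4-O9 at 1.42 Å at the product end of the path. For this distance, the blind forecast of 1.97 Å for C4-O9 at the transition state was 0.12 Å too short, which counts as a hit. The breaking contact starts as C3-O9 at 1.38 Å at the reactant end of the path and is found as C3-O9 at 2.03 Å at the transition state. The forecast of 2.05 Å for C3-O9 was 0.02 Å too long, which counts as a hit. The guess that the forming contact would be shorter than the breaking one does not hold, however: it comes out a little longer.

How far the two bonds have come is a matter of bond orders; charges are IAO charges and bond orders are Wiberg bond orders in the IAO basis, at B3LYP-D3(BJ)/def2-SVP. The oxygen keeps a C3-O9 bond order of 0.34 at the transition state and has acquired a C4-O9 bond order of 0.38. The carbon skeleton shows a C1-C4 bond order of 1.38 and a C3-C1 bond order of 1.40. Measured as progress, C3-O9 has made 67% of its change in bond order, while C4-O9 has made 39% of its change in bond order. Over both bonds, the two forming and breaking bonds have made 53% of their change in bond order on average. On the position of the saddle point along the path, the blind forecast that the transition state would be late does not hold: the transition state is central.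

The remaining question is the height of the saddle point, and the convention for it is this: what follows is electronic energy at ωB97M-V/def2-TZVP on geometries from B3LYP-D3(BJ)/def2-SVP in the gas phase wherever nothing else is named, with each barrier counted from the minimum at the reactant end of the path. The calculation finds a 64.4 kcal/mol barrier in electronic energy above the minimum at the reactant end of the path at ωB97M-V/def2-TZVP//B3LYP-D3(BJ)/def2-SVP in the gas phase. Set against that value, the blind forecast of 44.0 kcal/mol for the barrier in electronic energy above the minimum at the reactant end of the path at ωB97M-V/def2-TZVP//B3LYP-D3(BJ)/def2-SVP in the gas phase was 20.4 kcal/mol too low.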